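Which bonds have to be made and broken in `O=[CH:8][CH2:7]CO>>[H][H].O=[C:8]=[CH:7]CO`? H7-H8 has to form between two hydrogens that start on neighbouring carbons, while C7-H7 and C8-H8 break and C7-C8 rises to a double bond. The class of this step gathers steps that start from one molecule, drawn from two public data sets and recomputed at one level, in each of which, as here, a hydrogen-hydrogen bond forms, two carbon-hydrogen bonds break and a carbon-carbon single bond becomes a double bond. The class takes in which changing bonds share an atom and leaves out all else in a structure; in size the members go up to 9 non-hydrogen atoms.

What is the molecule that reacts? `O=CCCO` is an open chain of three carbons, with an aldehyde group at one end and a hydroxyl group at the other.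

What stands at C8, the carbon that loses H8? C8 is the aldehyde carbon, and it bears the doubly bonded oxygen, H8 and C7.

And what stands at C7, the carbon that loses H7? C7 is the methylene carbon next to the aldehyde group, and it bears H7, one further hydrogen and a hydroxymethyl group, which ends the chain.

What do the reacting atoms form at the saddle point? There H7, C7, C8 and H8 form a ring of four atoms.

What comes out of the step? Two molecules come out: `[H][H]`, the dihydrogen made of H7 and H8, and `O=[C:8]=[CH:7]CO`, a ketene. In the ketene C8 bears its oxygen and C7, each by a double bond, and C7 bears one hydrogen and the hydroxymethyl group.

B3LYP-D3(BJ)/def2-SVP for energies, geometries and harmonic frequencies alike, an ideal gas at 298.15 K and 1 atm; in this class one molecule passes through the saddle point, and barriers count from the minimum at the reactant end of the path. From electronic to Gibbs free energy a barrier adds three changes: zero-point energy, thermal enthalpy, and entropy times minus the temperature. This step's barrier: 81.2 kcal/mol in electronic energy, 76.1 kcal/mol in free energy; the correction is -5.1 kcal/mol. Over 87 counted steps of the class: a median correction of -6.6 kcal/mol, -7.8 kcal/mol to -5.6 kcal/mol for four in five; this step's correction lies over that range. The rule to carry over: electronic barrier less 6.6 kcal/mol gives the barrier in free energy, within 1.2 kcal/mol for at least four in five counted steps. Tried on this step: 81.2 kcal/mol with 6.6 kcal/mol taken off comes to 74.6 kcal/mol; the calculation gives 76.1 kcal/mol: 1.5 kcal/mol off, outside the margin.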